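A: Begin with what the forecaster could see. It had the two drawn structures, `C[CH:5]([OH:8])[C:2]1(O)O[C:1]1=O` and `C/[CH:5]=[C:2](\O)O[C:1](=O)[OH:8]`, the list of bonds that change, the level and the medium. It saw no energy, no length and no bond order from the calculation.

B: And what do the drawings alone say?

A: The starting molecule has a ring of three atoms that holds C1, C2 and an oxygen. C5 hangs on C2 and bears the hydroxyl oxygen O8. In the step C1-O8 forms, C2-C1 breaks and C5-O8 breaks. In the product O8 sits on C1 as a hydroxyl group, and C2-C5 rises to a double bond.

B: How did the forecaster get from there to a barrier?

A: The forecaster reasoned that opening the small ring would release energy and that the carbonyl carbon would draw O8 in. Against that, it thought a shift of oxygen through four centres would be electronically unfavourable. It also expected the cleavage at C5 to be costly, since the forecaster judged that bond to be a strong one with few sources of stabilisation. The barrier should therefore be high, the forecaster concluded, with the ring opening expected to offset part of it.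

B: And the geometry?

A: The forecaster pictured O8 roughly equidistant from C1 and C5. It expected the contact to C1 to be slightly the shorter of the two, because the carbonyl carbon should pull the oxygen toward itself. The forecaster assumed making and breaking would be about equally advanced, and it expected a central transition state.

B: Then the calculated saddle point. Which atoms take part?

A: The reacting atoms C1, C2, C5 and O8 form a ring of four atoms. For the new bond the optimised structure has a C1-O8 distance of 1.60 Å at the transition state. On that length, the forecast of 1.95 Å for C1-O8 is 0.35 Å longer than the calculated value.

B: What about the bond that O8 leaves?

A: It starts from a C5-O8 distance of 1.41 Å at the reactant end of the path, and the saddle point shows a C5-O8 distance of 1.96 Å at the transition state. The forecast of 2.02 Å for C5-O8 is 0.06 Å longer than the calculated value and counts as a hit.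

B: How high is the climb?

A: A convention comes before the energy: unless something else is named, an energy here is an electronic energy at ωB97M-V/def2-TZVP on geometries from B3LYP-D3(BJ)/def2-SVP in the gas phase, and a barrier is counted from the minimum at the reactant end of the path. The calculation finds a 60.7 kcal/mol barrier in electronic energy above the minimum at the reactant end of the path at ωB97M-V/def2-TZVP//B3LYP-D3(BJ)/def2-SVP in the gas phase. For this height, the blind forecast of 45.0 kcal/mol for the barrier in electronic energy above the minimum at the reactant end of the path at ωB97M-V/def2-TZVP//B3LYP-D3(BJ)/def2-SVP in the gas phase lies 15.7 kcal/mol under the calculated value.

B: How far have the bonds come at that point?

A: One note on the measures: charges are IAO charges and bond orders are Wiberg bond orders in the IAO basis, at B3LYP-D3(BJ)/def2-SVP. By bond order, C1-O8 has covered 56% of the way to its product bond order at the transition state, and C5-O8 has covered 57% of the way to its product bond order. The ring bond stands apart: C2-C1 has covered 24% of the way to its product bond order. On average the three forming and breaking bonds stand at 46% of their change in bond order.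

B: And where on the path does that put the saddle point?

A: Concerning its position, the blind forecast that the transition state would be central holds: this is a central transition state.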